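I take the reaction as drawn: `C[CH:8]([NH:6][O:9][CH:3]=O)[C:7](C)(C)C>>C[C:7](C)(C)[CH:3]=O.C/[CH:8]=[NH+:6]\[O-:9]`. The forecaster's first thought would be of a formyl group moving from oxygen to carbon as the molecule comes apart in one event.

I read the drawing next and commit to what it shows. C8 carries a methyl group, a hydrogen, N6 and C7. C7 carries three methyl groups. N6 is bonded to O9, and O9 is bonded to the formyl carbon C3. On the product side C7 is bonded to C3, and C3 keeps its doubly bonded oxygen. The other fragment holds C8, N6 and O9, with a positive nitrogen and a negative oxygen. So C7-C3 forms, C7-C8 breaks and C3-O9 breaks. C8-N6 rises to a double bond. That makes one bond forming and two breaking. The reacting atoms C3, O9, N6, C8 and C7 make a ring of five atoms at the transition state.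

Three questions follow: how high the barrier is, how long the changing bonds are, and where the saddle point sits on the path.

The forecaster judged this a demanding step. It reasoned that a quaternary carbon would have to act as a nucleophile toward a carbonyl carbon. It argued that a strong unactivated carbon-carbon single bond would have to be cut in the same event. The forecaster thought the product pair with its separated charges would offer no strong sink. It reasoned that neither the methyl groups on C7 nor the lone pair on N6 would give a low barrier. From this the forecaster inferred a figure for the barrier.

The forecaster expected both scission bonds to be stretched at the saddle point. It reasoned that C3-O9 should be the shorter of the two because a small oxygen would hold its partner tightly. The forecaster assumed that C7-C3 would form in step with both cleavages. It concluded that the transition state would be central.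

That closes the forecast, and I turn to the calculation. What follows is electronic energy at ωB97M-V/def2-TZVP on geometries from B3LYP-D3(BJ)/def2-SVP in the gas phase wherever nothing else is named, with each barrier counted from the minimum at the reactant end of the path. I settle the two ends of the path before anything else. The calculation gives a reaction energy in electronic energy between the minima at the two ends of the path at ωB97M-V/def2-TZVP//B3LYP-D3(BJ)/def2-SVP in the gas phase that comes to 22.6 kcal/mol. Then comes the climb itself. The barrier in electronic energy above the minimum at the reactant end of the path in the gas phase, always with the saddle point and the minima on both sides as optimised at B3LYP-D3(BJ)/def2-SVP, comes to 91.2 kcal/mol at B3LYP-D3(BJ)/def2-SVP, 98.6 kcal/mol at M06-2X/def2-TZVP and 99.9 kcal/mol at ωB97M-V/def2-TZVP. The blind forecast of 50.0 kcal/mol for the barrier in electronic energy above the minimum at the reactant end of the path at ωB97M-V/def2-TZVP//B3LYP-D3(BJ)/def2-SVP in the gas phase was 49.9 kcal/mol too low.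

Now the geometry, one bond at a time. I begin with the carbon-carbon bond that breaks: the path starts with C7-C8 measuring 1.57 Å at the reactant end of the path and reaches C7-C8 measuring 2.64 Å at the transition state. On that distance, the forecast of 2.25 Å for C7-C8 was 0.39 Å too short. The carbon-oxygen bond comes next, with C3-O9 measuring 1.36 Å at the reactant end of the path and then C3-O9 measuring 1.58 Å at the transition state. The forecast of 2.05 Å for C3-O9 was 0.47 Å too long. The new bond to C3 stands at C7-C3 measuring 2.30 Å, and the path ends with C7-C3 measuring 1.53 Å at the product end of the path.

Distances alone leave me short of the electronic picture, so I go to bonding. By bond order is meant the Wiberg bond order in the IAO basis, by charge the IAO charge, at B3LYP-D3(BJ)/def2-SVP. The saddle point has a C7-C8 bond order of 0.23 at the transition state and a C3-O9 bond order of 0.68 for the two breaking bonds. The forming bond has a C7-C3 bond order of 0.39. The two bonds at nitrogen carry a C8-N6 bond order of 1.45 and an N6-O9 bond order of 1.05.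

Now the charges, each atom from the reactant end to the saddle point. The formyl carbon carries 0.41 e on C3 at the reactant end of the path and 0.29 e on C3 at the transition state. The quaternary carbon carries 0.04 e on C7 at the reactant end of the path and -0.10 e on C7 at the transition state. The oxygen carries -0.28 e on O9 at the reactant end of the path and -0.35 e on O9 at the transition state.

The last question is how far each bond has come. C7-C8 has made 75% of its change in bond order. C7-C3 has made 40% of its change in bond order, and C3-O9 has made 38% of its change in bond order. The forecast that C7-C3 would form in step with both cleavages does not hold for C7-C8, whose cleavage runs ahead. The three forming and breaking bonds have made 51% of their change in bond order on average, and the calculation adds a synchronicity of 0.76 at the transition state. The path runs in one stage. As for the position of the saddle point on the path, the blind forecast that the transition state would be central holds: the saddle point is central.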